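In `C[C:4]1=[CH:2][C:6](=O)[CH:8](C)C1` a ring of five carbon atoms holds a double bond, C4-C2, next to a carbonyl group. C4 carries a methyl group and is joined on its other side to a ring methylene. C2 carries one hydrogen and leads on to C6, the carbonyl carbon. C6 is bonded to C8, which carries a methyl group of its own and is joined to the same methylene.

What has to change to reach `C[C:4]1([CH:2]=[C:6]=O)C[CH:8]1C`? C8-C6 breaks and C8-C4 forms. C8, C4 and the methylene carbon then make up a ring of three carbon atoms, with a methyl group on C8 and another on C4. C4-C2 drops to a single bond and C6-C2 rises to a double bond, so C6 ends doubly bonded both to C2 and to its oxygen, in a side chain that hangs on C4.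

Which atoms take part at the saddle point? C8, C4, C2 and C6, and there the reacting atoms form a ring of four atoms. The saddle point and the minima on both sides of it were optimised at B3LYP-D3(BJ)/def2-SVP, and every other level named below is a single point on those geometries.

How high is the barrier, and what does each of the other levels make of it? One convention comes ahead of any value: energies are given in electronic energy at B3LYP-D3(BJ)/def2-SVP in the gas phase, unless something else is named, and a barrier is counted from the minimum at the reactant end of the path.

For the shift of C8 across the ring the result is this: on the geometries optimised at B3LYP-D3(BJ)/def2-SVP, the saddle point's and those of the minima on both sides, the barrier in electronic energy above the minimum at the reactant end of the path in the gas phase comes to 81.6 kcal/mol at B3LYP-D3(BJ)/def2-SVP, 82.1 kcal/mol at B3LYP/def2-SVP, 84.1 kcal/mol at M06-2X/def2-TZVP and 85.6 kcal/mol at ωB97M-V/def2-TZVP.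

And what of the energy of the step from end to end? At the geometry's own level the calculation finds a reaction energy in electronic energy between the minima at the two ends of the path at B3LYP-D3(BJ)/def2-SVP in the gas phase that comes to 36.2 kcal/mol. The same functional with the dispersion term left out yields a reaction energy in electronic energy between the minima at the two ends of the path at B3LYP/def2-SVP//B3LYP-D3(BJ)/def2-SVP in the gas phase that comes to 36.1 kcal/mol. Next comes a reaction energy in electronic energy between the minima at the two ends of the path at M06-2X/def2-TZVP//B3LYP-D3(BJ)/def2-SVP in the gas phase that comes to 31.6 kcal/mol. The fourth level has a reaction energy in electronic energy between the minima at the two ends of the path at ωB97M-V/def2-TZVP//B3LYP-D3(BJ)/def2-SVP in the gas phase that comes to 35.0 kcal/mol.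

How far does each barrier stand from that of the geometry's own level? Taking the levels in the same order, going from B3LYP-D3(BJ)/def2-SVP to B3LYP/def2-SVP//B3LYP-D3(BJ)/def2-SVP, in electronic energy in the gas phase, moves the barrier, counted from the minimum at the reactant end of the path, by 0.5 kcal/mol, which counts as about the same. For the next level, going from B3LYP-D3(BJ)/def2-SVP to M06-2X/def2-TZVP//B3LYP-D3(BJ)/def2-SVP, in electronic energy in the gas phase, raises the barrier, counted from the minimum at the reactant end of the path, by 2.4 kcal/mol. For the remaining one, going from B3LYP-D3(BJ)/def2-SVP to ωB97M-V/def2-TZVP//B3LYP-D3(BJ)/def2-SVP, in electronic energy in the gas phase, raises the barrier, counted from the minimum at the reactant end of the path, by 4.0 kcal/mol.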